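`FC(F)(F)[C:8]([O:1][CH2:5][C:4](Br)=[CH2:2])=[NH:7]`

The ring to keep in my head, at the saddle point, is one of six reacting atoms: O1, C5, C4, C2, N7 and C8, in a chair. The step as drawn: `FC(F)(F)[C:8]([O:1][CH2:5][C:4](Br)=[CH2:2])=[NH:7]>>FC(F)(F)[C:8](=[O:1])[NH:7][CH2:2][C:4](Br)=[CH2:5]`. The step drawn here, read from left to right, is a [3,3]-sigmatropic rearrangement of an allylic imidate to an amide (the Overman type).

Reading the left side: C8 carries the trifluoromethyl group, with a single bond to O1 and a double bond to N7. O1 is joined to C5, C5 to C4, and C4 carries the bromine and a double bond to the methylene end C2. On the right side, N7-C2 is the new bond and O1-C5 is lost. C8-O1 rises to a double bond and N7-C8 drops to a single bond. C5-C4 rises to a double bond and C4-C2 drops to a single bond.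

The saddle point and the minima on both sides were optimised at B3LYP-D3(BJ)/def2-SVP, in gas phase. Every other level here is a single point on those geometries. Open questions for this one saddle point: how high is the barrier at each level, what reaction energy comes with each level, and how far does each barrier lie from the value at the geometry's own level?

Energies are given in electronic energy at B3LYP-D3(BJ)/def2-SVP in the gas phase and a barrier is counted from the reactant at its lowest located minimum, unless something else is named. The geometry's own level places the saddle point at a 34.7 kcal/mol barrier at B3LYP-D3(BJ)/def2-SVP in the gas phase, in electronic energy, above the reactant at its lowest located minimum. The first single point comes out at a 35.3 kcal/mol barrier at B3LYP/6-31G(d)//B3LYP-D3(BJ)/def2-SVP in the gas phase, in electronic energy, above the reactant at its lowest located minimum. The four remaining levels share one basis set, and I take them one functional after another. The calculation gives a 36.6 kcal/mol barrier at PBE0-D3(BJ)/def2-TZVP//B3LYP-D3(BJ)/def2-SVP in the gas phase, in electronic energy, above the reactant at its lowest located minimum. Next in line stands a 40.8 kcal/mol barrier at M06-2X/def2-TZVP//B3LYP-D3(BJ)/def2-SVP in the gas phase, in electronic energy, above the reactant at its lowest located minimum. Then comes a 39.5 kcal/mol barrier at ωB97X-D/def2-TZVP//B3LYP-D3(BJ)/def2-SVP in the gas phase, in electronic energy, above the reactant at its lowest located minimum. The last of the four yields a 38.9 kcal/mol barrier at ωB97M-V/def2-TZVP//B3LYP-D3(BJ)/def2-SVP in the gas phase, in electronic energy, above the reactant at its lowest located minimum.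

Now the two ends of the path, the amide against the starting structure. The geometry's own level has a reaction energy of -19.8 kcal/mol at B3LYP-D3(BJ)/def2-SVP in the gas phase, in electronic energy, between the reactant and the product, each at its lowest located minimum. The first single point has a reaction energy of -17.9 kcal/mol at B3LYP/6-31G(d)//B3LYP-D3(BJ)/def2-SVP in the gas phase, in electronic energy, between the reactant and the product, each at its lowest located minimum. For the four levels with the shared basis set, in the order used for the barriers, I note a reaction energy of -19.0 kcal/mol at PBE0-D3(BJ)/def2-TZVP//B3LYP-D3(BJ)/def2-SVP in the gas phase, in electronic energy, between the reactant and the product, each at its lowest located minimum. Next comes a reaction energy of -16.3 kcal/mol at M06-2X/def2-TZVP//B3LYP-D3(BJ)/def2-SVP in the gas phase, in electronic energy, between the reactant and the product, each at its lowest located minimum. Then there is a reaction energy of -19.2 kcal/mol at ωB97X-D/def2-TZVP//B3LYP-D3(BJ)/def2-SVP in the gas phase, in electronic energy, between the reactant and the product, each at its lowest located minimum. The last entry is a reaction energy of -17.4 kcal/mol at ωB97M-V/def2-TZVP//B3LYP-D3(BJ)/def2-SVP in the gas phase, in electronic energy, between the reactant and the product, each at its lowest located minimum.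

Back to the saddle point, for the shifts, in the order used for the barriers. Beginning with the first single point, with B3LYP-D3(BJ)/def2-SVP as the reference, B3LYP/6-31G(d)//B3LYP-D3(BJ)/def2-SVP moves the barrier, counted from the reactant at its lowest located minimum, by no more than 0.6 kcal/mol, in electronic energy in the gas phase: the two values count as about the same. On to the shared basis set: with B3LYP-D3(BJ)/def2-SVP as the reference, PBE0-D3(BJ)/def2-TZVP//B3LYP-D3(BJ)/def2-SVP gives a barrier, counted from the reactant at its lowest located minimum, that is 1.9 kcal/mol higher, in electronic energy in the gas phase. For the next level, with B3LYP-D3(BJ)/def2-SVP as the reference, M06-2X/def2-TZVP//B3LYP-D3(BJ)/def2-SVP gives a barrier, counted from the reactant at its lowest located minimum, that is 6.1 kcal/mol higher, in electronic energy in the gas phase. For the third of the four, with B3LYP-D3(BJ)/def2-SVP as the reference, ωB97X-D/def2-TZVP//B3LYP-D3(BJ)/def2-SVP gives a barrier, counted from the reactant at its lowest located minimum, that is 4.8 kcal/mol higher, in electronic energy in the gas phase. And for the last, with B3LYP-D3(BJ)/def2-SVP as the reference, ωB97M-V/def2-TZVP//B3LYP-D3(BJ)/def2-SVP gives a barrier, counted from the reactant at its lowest located minimum, that is 4.2 kcal/mol higher, in electronic energy in the gas phase.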